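On seeing `CC(O)CN(O)C(=O)O` and `C=CCN(O)C(O)(O)O` side by side, the forecaster thought of a cyclic group transfer that would run against the energy. What has to be known before anything can be said about it? The bonds come first, and the labelled reaction shows them: `ON(C[CH:4]([OH:6])[CH3:9])[C:8](O)=[O:1]>>ON(C[CH:4]=[CH2:9])[C:8](O)([OH:1])[OH:6]`. The hydroxyl oxygen O6 leaves C4 and the bond C8-O6 forms. A methyl hydrogen leaves C9 and the bond O1-H9 forms. C9-H9 breaks, C4-O6 breaks, C8-O1 drops to a single bond, and C4-C9 rises to a double bond. The reacting atoms close a ring of six atoms at the saddle point.

How high would the barrier be? The forecaster reasoned that the migrating hydrogen belongs to an unactivated methyl group. It reasoned that nothing nearby would stabilise the charges developing at C4 and C9. A ring of this size should spare the angles, the forecaster thought, but cutting a carbon-hydrogen bond and a carbon-oxygen bond in the same step should still be costly. Where would the saddle point lie? The forecaster judged the step to be markedly endothermic, and it reasoned that the transition state should therefore look like the product. The new carbon-oxygen bond was expected to be advanced yet still clearly stretched beyond an ordinary single bond. The carbon-hydrogen bond was expected to be substantially stretched.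

What does the geometry say? Start with the new carbon-oxygen bond. The optimised saddle point has C8-O6 measuring 1.59 Å at the transition state, against C8-O6 measuring 1.38 Å at the product end of the path. On this distance, the blind forecast of 1.95 Å for C8-O6 at the transition state is 0.36 Å longer than the calculated value. Next the hydrogen. It starts with C9-H9 measuring 1.10 Å at the reactant end of the path, and the saddle point shows C9-H9 measuring 1.29 Å at the transition state. The forecast of 1.35 Å for C9-H9 is 0.06 Å longer than the calculated value and counts as a hit. The other two bonds complete the ring: the calculation finds C4-O6 measuring 1.96 Å and O1-H9 measuring 1.36 Å.

Which motion carries the molecule over the top? The saddle point has a single imaginary frequency of 1170i cm-1. Within that mode, O1-H9 makes up 54% of the stretching of the four forming and breaking bonds in the imaginary mode, and C9-H9 makes up 44% of the stretching of the four forming and breaking bonds in the imaginary mode.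

How much does the climb cost? A convention is needed here: what follows is electronic energy at ωB97M-V/def2-TZVP on geometries from B3LYP-D3(BJ)/def2-SVP in the gas phase wherever nothing else is named, with each barrier counted from the minimum at the reactant end of the path. The computed path yields a barrier in electronic energy above the minimum at the reactant end of the path at ωB97M-V/def2-TZVP//B3LYP-D3(BJ)/def2-SVP in the gas phase that comes to 80.3 kcal/mol. As for the height, the blind forecast of 54.0 kcal/mol for the barrier in electronic energy above the minimum at the reactant end of the path at ωB97M-V/def2-TZVP//B3LYP-D3(BJ)/def2-SVP in the gas phase lies 26.3 kcal/mol under the calculated value. The two ends of the path are separated by a reaction energy of 27.2 kcal/mol in electronic energy between the minima at the two ends of the path at ωB97M-V/def2-TZVP//B3LYP-D3(BJ)/def2-SVP in the gas phase.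

How far have the bonds come at the top? Lengths alone do not answer that, and a second convention is due: by bond order is meant the Wiberg bond order in the IAO basis, by charge the IAO charge, at B3LYP-D3(BJ)/def2-SVP. For the two bonds to O6, C8-O6 has made 66% of its change in bond order at the transition state, and C4-O6 has made 59% of its change in bond order. For the two bonds to H9, C9-H9 has made 46% of its change in bond order, and O1-H9 has made 40% of its change in bond order. Over the whole ring, the four forming and breaking bonds have made 53% of their change in bond order on average. That leaves the position of the saddle point along the path: the blind forecast that the transition state would be late does not hold: the transition state is central.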